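`C[C:10](=[O:5])[CH:2]=[C:7]=[O:4].Brc1ccc([C:1]#[CH:9])cc1`

Look at what sits on the reacting atoms. In the first partner, C7 is the central ketene carbon, with O4 on it. Its neighbour C2 links it to C10, and C10 carries a methyl group and the carbonyl oxygen O5. In the second partner, C1 bears the ring with the bromine, and C9 is the terminal alkyne carbon with its hydrogen. Here is the reaction as drawn: `C[C:10](=[O:5])[CH:2]=[C:7]=[O:4].Brc1ccc([C:1]#[CH:9])cc1>>C[c:10]1[o:5][cH:9][c:1](-c2ccc(Br)cc2)[c:7](=[O:4])[cH:2]1`.

The step drawn here, read from left to right, is a [4+2] cycloaddition of an alpha-oxoketene with an alkyne to a 4H-pyran-4-one.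

Which bonds are new? The two new bonds are O5-C9 and C7-C1. The product carries a six-membered ring.

What would you expect before any calculation? The forecaster reasoned that C7 should be strongly electrophilic. The forecaster thought that an alkyne should be less reactive than an alkene in such a ring closure. The forecaster argued that turning a ketene and an alkyne into two new sigma bonds and the product ring should be strongly downhill.

Now for the numbers, and you need their convention: the level is ωB97M-V/def2-TZVP//B3LYP-D3(BJ)/def2-SVP in the gas phase and the energies are given in electronic energy, unless something else is named; a barrier is counted from the separated molecules. So how high is the barrier? The calculation gives a 25.0 kcal/mol barrier in electronic energy above the separated molecules at ωB97M-V/def2-TZVP//B3LYP-D3(BJ)/def2-SVP in the gas phase. On the height of the saddle point, the blind forecast of 23.0 kcal/mol for the barrier in electronic energy above the separated molecules at ωB97M-V/def2-TZVP//B3LYP-D3(BJ)/def2-SVP in the gas phase was 2.0 kcal/mol too low, which counts as a hit.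

What happens when you leave the bare electronic energy? With zero-point terms you reach a 25.9 kcal/mol barrier in electronic energy with zero-point energy above the separated molecules at ωB97M-V/def2-TZVP//B3LYP-D3(BJ)/def2-SVP in the gas phase. The enthalpy of activation is the difference in enthalpy between the saddle point and the separated molecules: the electronic energy with its zero-point and thermal terms and the pressure-volume term. The next figure is a 25.6 kcal/mol barrier in enthalpy above the separated molecules at ωB97M-V/def2-TZVP//B3LYP-D3(BJ)/def2-SVP in the gas phase. Free energy comes next, and you get a 38.0 kcal/mol barrier in free energy (harmonic, 1 atm) above the separated molecules at ωB97M-V/def2-TZVP//B3LYP-D3(BJ)/def2-SVP in the gas phase. Treat the low modes differently and you have a 39.3 kcal/mol barrier in free energy (low modes after Grimme, 1 atm) above the separated molecules at ωB97M-V/def2-TZVP//B3LYP-D3(BJ)/def2-SVP in the gas phase. Change the standard state and you find a 36.1 kcal/mol barrier in free energy (harmonic, 1 M) above the separated molecules at ωB97M-V/def2-TZVP//B3LYP-D3(BJ)/def2-SVP in the gas phase, and with the low modes treated as before, a 37.4 kcal/mol barrier in free energy (low modes after Grimme, 1 M) above the separated molecules at ωB97M-V/def2-TZVP//B3LYP-D3(BJ)/def2-SVP in the gas phase.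

Now keep the geometries and change the method. With the saddle point and the minima on both sides kept as optimised at B3LYP-D3(BJ)/def2-SVP, the barrier in electronic energy above the separated molecules in the gas phase comes to 16.9 kcal/mol at B3LYP-D3(BJ)/def2-SVP, 15.8 kcal/mol at B3LYP-D3(BJ)/6-31G(d), 16.4 kcal/mol at PBE0-D3(BJ)/def2-SVP, 22.5 kcal/mol at ωB97X-D/def2-SVP and 25.0 kcal/mol at ωB97M-V/def2-TZVP. Set against the geometry's own level, in electronic energy in the gas phase, the change from B3LYP-D3(BJ)/def2-SVP to B3LYP-D3(BJ)/6-31G(d)//B3LYP-D3(BJ)/def2-SVP lowers the barrier, counted from the separated molecules, by 1.1 kcal/mol. In the same comparison, in electronic energy in the gas phase, the change from B3LYP-D3(BJ)/def2-SVP to PBE0-D3(BJ)/def2-SVP//B3LYP-D3(BJ)/def2-SVP moves the barrier, counted from the separated molecules, by 0.5 kcal/mol, which counts as about the same. The third comparison is this one: in electronic energy in the gas phase, the change from B3LYP-D3(BJ)/def2-SVP to ωB97X-D/def2-SVP//B3LYP-D3(BJ)/def2-SVP raises the barrier, counted from the separated molecules, by 5.6 kcal/mol.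

What about a continuum medium? Going from the gas phase to a conductor-like polarizable continuum model of toluene at B3LYP-D3(BJ)/def2-SVP, in electronic energy, raises the barrier, counted from the separated molecules, by 1.7 kcal/mol, and going from the gas phase to the SMD (solvation model based on density) continuum model of toluene at B3LYP-D3(BJ)/def2-SVP, in electronic energy, raises the barrier, counted from the separated molecules, by 2.0 kcal/mol. With the second solvent, going from the gas phase to a conductor-like polarizable continuum model of acetonitrile at B3LYP-D3(BJ)/def2-SVP, in electronic energy, raises the barrier, counted from the separated molecules, by 3.2 kcal/mol, and going from the gas phase to the SMD (solvation model based on density) continuum model of acetonitrile at B3LYP-D3(BJ)/def2-SVP, in electronic energy, raises the barrier, counted from the separated molecules, by 3.1 kcal/mol.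

Where does the step lead? The path ends with a reaction energy of -51.7 kcal/mol in electronic energy between the minima at the two ends of the path at ωB97M-V/def2-TZVP//B3LYP-D3(BJ)/def2-SVP in the gas phase. You also find a reaction energy of -56.0 kcal/mol in electronic energy between the minima at the two ends of the path at B3LYP-D3(BJ)/def2-SVP in the gas phase. The calculation adds a reaction energy of -55.6 kcal/mol in electronic energy between the separate, relaxed molecules of the two sides at ωB97M-V/def2-TZVP//B3LYP-D3(BJ)/def2-SVP in the gas phase. The blind forecast of -55.0 kcal/mol for the reaction energy in electronic energy between the separate, relaxed molecules of the two sides at ωB97M-V/def2-TZVP//B3LYP-D3(BJ)/def2-SVP in the gas phase was 0.6 kcal/mol too high, which counts as a hit.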